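I read the structures before anything else. The reactant is `[CH2-][N+](C)=CC`, with labels `C[N+:5]([CH2-:3])=[CH:8]C`. N5 sits in the middle and carries the positive formal charge. It bears one methyl group. On one side is C3, a methylene carbon with the negative formal charge. On the other side is C8, drawn with a double bond to N5, and C8 bears a hydrogen and a methyl group. The product is `C[N:5]1[CH2:3][C@@H:8]1C`, a ring of three atoms.

What must change? C8 and C3 are not bonded in the reactant. In the product they are. So C8-C3 forms, and that closes the ring. C8-N5 drops to a single bond. Nothing breaks. The reacting atoms at the saddle point are just these three.

My questions are these. How close are the two carbons at the saddle point? How far has the new bond come? What remains between N5 and each carbon? Where does the negative charge go?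

The saddle point and the energies at B97-D3/def2-mSVP are those of the data set of Grambow, Pattanaik and Green: electronic energies in the gas phase, each side as the set optimised it. The set checked that the motion of the imaginary mode fits the bonds that change and reports no path followed down from the saddle point. Bond orders (Wiberg, IAO basis) and IAO charges are ours, at B3LYP-D3(BJ)/def2-SVP on the set's geometries, as is any energy named at that level. The set lists the step the other way round, so the barrier at the set's level is counted from the set's energies of the saddle point and of the side told here as the reactant.

Distance comes next. The saddle point has C8-C3 at 2.07 Å at the transition state, to set beside C8-C3 at 1.49 Å in the product. In bond order I find C8-C3 with a bond order of 0.65 at the transition state. On its share: C8-C3 stands at 43% of its change in bond order.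

Now the nitrogen bonds. The calculation gives C3-N5 with a bond order of 1.19 and C8-N5 with a bond order of 1.21.

Now the charge. I set C3 with a charge of -0.40 e in the reactant beside C3 with a charge of -0.30 e at the transition state. For the other carbon I set C8 with a charge of -0.20 e in the reactant beside C8 with a charge of -0.06 e at the transition state.

Which side does the saddle point look like? On that, the transition state is central.

How high is the climb? The computed answer is a 20.0 kcal/mol barrier above the reactant. How do the two sides compare? Ring closure comes with a reaction energy of -19.4 kcal/mol. And the way back? Opening the ring meets a reverse barrier above the product that comes to 39.3 kcal/mol.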